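Exam question: for the step `CC(=O)O[C:1]([CH:7]=[CH2:2])=[CH2:3].O=[N+]([O-])[C:6]#[C:4]C(F)(F)F>>CC(=O)O[C:1]1=[CH:7][CH2:2][C:6]([N+](=O)[O-])=[C:4](C(F)(F)F)[CH2:3]1`, what barrier does each level of theory give, and how far does each value lie from the one at the level where the geometries were optimised?

Two new bonds form, C2-C6 and C3-C4, and nothing breaks outright. C2-C7 drops to a single bond, C1-C3 drops to a single bond, C6-C4 drops to a double bond, and C7-C1 rises to a double bond. In the diene `[CH2:2]=[CH:7][C:1](=[CH2:3])OC(C)=O`, C2 and C3 are the two methylene ends and C1 carries the acetoxy group. In the alkyne `O=[N+]([O-])[C:6]#[C:4]C(F)(F)F`, C6 carries the nitro group and C4 the trifluoromethyl group. The atoms C1, C7, C2, C6, C4 and C3 make up the six-membered ring of the product `CC(=O)OC1=CCC([N+](=O)[O-])=C(C(F)(F)F)C1`.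

The step drawn here, read from left to right, is a Diels-Alder reaction with an alkyne as the dienophile.

The saddle point and the minima on both sides were optimised at B3LYP-D3(BJ)/def2-SVP, and at the saddle point the reacting atoms form a ring of six atoms. Every other level is a single point on those geometries. How high is the barrier at the level of the geometries, what do the other levels give for this saddle point, and how far does each lie from the first value?

What follows is electronic energy at B3LYP-D3(BJ)/def2-SVP in the gas phase, with each barrier counted from the separated molecules, wherever nothing else is named. The geometry's own level gives the step a 2.3 kcal/mol barrier above the separated molecules, in electronic energy at B3LYP-D3(BJ)/def2-SVP in the gas phase.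

The single points begin with a 1.9 kcal/mol barrier above the separated molecules, in electronic energy at PBE0-D3(BJ)/def2-SVP//B3LYP-D3(BJ)/def2-SVP in the gas phase, alongside a 6.5 kcal/mol barrier above the complex of the two partners, in electronic energy at PBE0-D3(BJ)/def2-SVP//B3LYP-D3(BJ)/def2-SVP in the gas phase. One caution: in a basis of this size each partner borrows the other's basis functions once the two are close, which lowers the complex and the transition state by a few kcal/mol against the separated molecules (basis-set superposition). Two further levels remain, each with its own functional and its own basis set. The next of them assigns the step an 8.5 kcal/mol barrier above the separated molecules, in electronic energy at ωB97M-V/def2-TZVP//B3LYP-D3(BJ)/def2-SVP in the gas phase. The last one assigns it a 7.4 kcal/mol barrier above the separated molecules, in electronic energy at ωB97X-D/6-311+G(d,p)//B3LYP-D3(BJ)/def2-SVP in the gas phase.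

Now the two ends of the step, with the levels in the same order. The geometry's own level gives a reaction energy that comes to -87.4 kcal/mol between the separate, relaxed molecules of the two sides, in electronic energy at B3LYP-D3(BJ)/def2-SVP in the gas phase. The first single point gives a reaction energy that comes to -97.3 kcal/mol between the separate, relaxed molecules of the two sides, in electronic energy at PBE0-D3(BJ)/def2-SVP//B3LYP-D3(BJ)/def2-SVP in the gas phase. The second gives a reaction energy that comes to -87.6 kcal/mol between the separate, relaxed molecules of the two sides, in electronic energy at ωB97M-V/def2-TZVP//B3LYP-D3(BJ)/def2-SVP in the gas phase. The third gives a reaction energy that comes to -88.7 kcal/mol between the separate, relaxed molecules of the two sides, in electronic energy at ωB97X-D/6-311+G(d,p)//B3LYP-D3(BJ)/def2-SVP in the gas phase.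

What remains is the distance of each barrier from the value at the geometry's own level. From B3LYP-D3(BJ)/def2-SVP to PBE0-D3(BJ)/def2-SVP//B3LYP-D3(BJ)/def2-SVP the barrier, counted from the separated molecules, moves by 0.4 kcal/mol: the two values count as about the same; both barriers are in electronic energy in the gas phase. Next, from B3LYP-D3(BJ)/def2-SVP to ωB97M-V/def2-TZVP//B3LYP-D3(BJ)/def2-SVP the barrier, counted from the separated molecules, rises by 6.2 kcal/mol; both barriers are in electronic energy in the gas phase. Finally, from B3LYP-D3(BJ)/def2-SVP to ωB97X-D/6-311+G(d,p)//B3LYP-D3(BJ)/def2-SVP the barrier, counted from the separated molecules, rises by 5.1 kcal/mol; both barriers are in electronic energy in the gas phase.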